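`C[C:9]#[N+:10][CH-:8]/[C:1](C)=[C:3](/Br)[CH3:7]`

Two bonds to settle: H7-C7 has to break and H7-C9 has to form, in `C[C:9]#[N+:10][CH-:8]/[C:1](C)=[C:3](/Br)[CH3:7]>>C/[CH:9]=[N:10]/[CH:8]=[C:1](/C)[C:3](Br)=[CH2:7]`. I read the left side. C9 is the nitrile carbon, with a methyl group on it and a triple bond to N10. N10 carries the plus charge. C8 carries the minus charge and one hydrogen, and it is bonded to N10 and to C1. C1 holds a methyl group and a double bond to C3. C3 holds the bromine and the methyl carbon C7, and H7 is one of the three hydrogens on C7. As drawn, from left to right, this step is a [1,6] shift of hydrogen from a methyl group, cis to the dipole on the far carbon of the vinyl group, to the nitrile carbon of a C-vinyl nitrile ylide, giving a 2-azatriene.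

Now the right side. C9 holds the former H7, its methyl group and a double bond to N10. The charges are gone. C8 is double-bonded to C1. C3 still holds the bromine and is double-bonded to C7, now a methylene end. I count what that asks of the chain between C7 and C8. C7-C3 rises to a double bond. C1-C8 rises to a double bond. C3-C1 drops to a single bond. The chain runs C7, C3, C1, C8, N10, C9. H7 starts on one end of it and lands on the other. I want to track H7 along the path. I set my terms for that now. Unless something else is named, barriers are counted from the minimum at the reactant end of the path and given in electronic energy, in the gas phase, at B3LYP-D3(BJ)/def2-SVP. The bond orders are of Wiberg's kind, in the IAO basis.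

I look at where H7 stands between C7 and C9. The point at 2% of the stretch of the path in which the bonds change has an electronic energy at B3LYP-D3(BJ)/def2-SVP in the gas phase of 4.2 kcal/mol above the minimum at the reactant end of the path, with 2.11 Å for H7-C9 (bond order 0.05), 1.12 Å for H7-C7 (0.89). Where does the transition state lie? The transition state is reached at 58% of the stretch of the path in which the bonds change. What do H7-C9 and H7-C7 show there? The point at 58% of the stretch of the path in which the bonds change has an electronic energy at B3LYP-D3(BJ)/def2-SVP in the gas phase of 9.6 kcal/mol above the minimum at the reactant end of the path, with 1.44 Å for H7-C9 (bond order 0.38), 1.30 Å for H7-C7 (0.54). How high is that saddle point? The climb comes out as a barrier of 9.6 kcal/mol at B3LYP-D3(BJ)/def2-SVP in the gas phase, in electronic energy, above the minimum at the reactant end of the path. Right beside it stands a barrier of 13.1 kcal/mol at ωB97M-V/def2-TZVP//B3LYP-D3(BJ)/def2-SVP in the gas phase, in electronic energy, above the minimum at the reactant end of the path. Is this transition state early or late? Early or late is judged here by the bond orders: on average the two forming and breaking bonds have come 42% of their way at the transition state (early under 40%, late over 60%), which makes it central; the place on the way, in per cent of the stretch, is a second measure. The path runs in one stage.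

I turn to C7 and C9 once more. The point at 96% of the stretch of the path in which the bonds change has an electronic energy at B3LYP-D3(BJ)/def2-SVP in the gas phase of 5.3 kcal/mol below the minimum at the reactant end of the path, with 1.11 Å for H7-C9 (bond order 0.86), 2.00 Å for H7-C7 (0.05). The path goes on beyond the point at 96% of that stretch: the energy there is still 13.0 kcal/mol above the minimum at the product end of the path. The step has a reaction energy of -18.3 kcal/mol at B3LYP-D3(BJ)/def2-SVP in the gas phase, in electronic energy, between the minima at the two ends of the path.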